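A: Begin with what the forecaster could see. It had the two drawn structures, `C[C@H:5]1[N:3]([CH3:9])[C:1]1(C)C` and `CC(C)=NC(C)C`, the list of bonds that change, the level of theory and the medium. It saw no energy, no length and no geometry from the calculation.

B: And what do the drawings alone tell?

A: The reactant is a ring of three atoms, C1, N3 and C5. C1 carries two methyl groups, C5 carries one, and N3 carries the methyl carbon C9. In the product the ring is gone. C5-C1 breaks, N3-C9 breaks, C5-C9 forms, and N3-C1 rises to a double bond. Written with labels, the step is `C[C:1]1(C)[N:3]([CH3:9])[C@@H:5]1C>>C[C:1](C)=[N:3][CH:5](C)[CH3:9]`.

B: So a methyl group moves from nitrogen to the neighbouring carbon while the ring opens. How did the forecaster get from there to a barrier?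

A: The forecaster reasoned that a methyl group migrates poorly. It reasoned that a strong bond from nitrogen to carbon has to be given up. It thought that tying this migration to the cleavage of a carbon-carbon bond in one motion should make the transition state demanding and distorted. From that it guessed its barrier.

B: And the geometry?

A: The forecaster pictured C9 bridging N3 and C5 symmetrically while the ring bond stretches. C5-C1 was expected to be well stretched, and C5-C9 was expected to be about as long. The forecaster judged the energy release moderate and the geometric demands severe, so the saddle point should lie midway along the path.

B: Then to the optimised saddle point. What shape do the reacting atoms take?

A: They form a ring of four atoms, and the structure has a single imaginary frequency of 676i cm-1. The new bond comes out as C5-C9 measuring 1.85 Å at the transition state.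

B: Against the forecast?

A: The forecast of 2.10 Å for C5-C9 was 0.25 Å too long.

B: And the ring bond that has to go?

A: It starts as C5-C1 measuring 1.50 Å at the reactant end of the path, and the saddle point has C5-C1 measuring 1.51 Å at the transition state. On that distance, the forecast of 2.15 Å for C5-C1 was 0.64 Å too long.

B: What of the methyl's old bond to nitrogen?

A: The calculation finds N3-C9 measuring 1.45 Å at the reactant end of the path and N3-C9 measuring 1.91 Å at the transition state.

B: Lengths are one gauge. How far have the bonds come electronically?

A: A convention to begin with: by bond order is meant the Wiberg bond order in the IAO basis, by charge the IAO charge, at B3LYP-D3(BJ)/def2-SVP. Then C5-C9 has covered 54% of the way to its product bond order at the transition state, and N3-C9 has covered 58% of the way to its product bond order. For the ring bond, C5-C1 has covered 7% of the way to its product bond order.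

B: Which bonds move in the imaginary mode?

A: C5-C9 makes up 47% of the stretching of the three forming and breaking bonds in the imaginary mode, N3-C9 makes up 43% of the stretching of the three forming and breaking bonds in the imaginary mode, and C5-C1 makes up 11% of the stretching of the three forming and breaking bonds in the imaginary mode.

B: And the sequence further along?

A: Along the path C5-C1 lags behind C5-C9, and the path runs in one stage.

B: Where does that place the saddle point?

A: On average the three forming and breaking bonds stand at 40% of their change in bond order at the transition state. Regarding its position, the blind forecast that the transition state would be central does not hold: the saddle point is early.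

B: Now the energies. On what footing?

A: What follows is electronic energy at ωB97M-V/def2-TZVP on geometries from B3LYP-D3(BJ)/def2-SVP in the gas phase wherever nothing else is named, with each barrier counted from the minimum at the reactant end of the path. The step as a whole has a reaction energy in electronic energy between the minima at the two ends of the path at ωB97M-V/def2-TZVP//B3LYP-D3(BJ)/def2-SVP in the gas phase that comes to -17.6 kcal/mol.

B: How high is the climb?

A: The computed path has a barrier in electronic energy above the minimum at the reactant end of the path at ωB97M-V/def2-TZVP//B3LYP-D3(BJ)/def2-SVP in the gas phase that comes to 88.9 kcal/mol. Set beside it, the blind forecast of 65.0 kcal/mol for the barrier in electronic energy above the minimum at the reactant end of the path at ωB97M-V/def2-TZVP//B3LYP-D3(BJ)/def2-SVP in the gas phase was 23.9 kcal/mol too low.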